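The forecaster could see the structures and the bonds that change, and it could see no number of the calculation. The structures are these: `C[C:5]1=[N+:6]([O-:9])CCC1.C[C:4]#[C:8]CO>>C[C@@:5]12CCC[N:6]1[O:9][C:4](C)=[C:8]2CO`. The step drawn here, read from left to right, is a 1,3-dipolar cycloaddition of a nitrone to an alkyne. Partner A is `C[C:5]1=[N+:6]([O-:9])CCC1`, which bears C5, N6 and O9, and partner B is `C[C:4]#[C:8]CO`, which bears C4 and C8.

What can be read off the drawing alone? Partner A is a five-membered ring in which C5 carries a methyl group and a double bond to N6, and N6 carries O9 with its negative formal charge. Partner B has the triple bond C8-C4, with a methyl group on C4 and a hydroxymethyl group on C8. Two bonds must form, C5-C8 and O9-C4, and they close a second five-membered ring through C5, N6, O9, C4 and C8. In the product C5-N6 drops to a single bond, and C8-C4 is drawn as a double bond.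

What would all this cost, judged from the drawing? The forecaster reasoned that no bond would break outright. The barrier would then reflect the cost of distorting both partners, offset by a weak attraction between them. The alkyne should pay extra for bending its linear groups. The methyl group on C5 was thought to lift the barrier further. The forecaster guessed its barrier from these costs. The forecaster expected the two forming bonds to be similar in length, with O9-C4 slightly the longer. The forecaster pictured a transition state roughly midway along the path.

Now the calculation, one question at a time. Before any height can be named, what exactly is being counted? The setting, unless another is named: electronic energy, ωB97M-V/def2-TZVP//B3LYP-D3(BJ)/def2-SVP, the gas phase, with a barrier measured from the complex of the two partners. How much does the figure move from one method to another? On the geometries optimised at B3LYP-D3(BJ)/def2-SVP, the saddle point's and those of the minima on both sides, the barrier in electronic energy above the complex of the two partners in the gas phase comes to 20.9 kcal/mol at B3LYP-D3(BJ)/def2-SVP, 21.5 kcal/mol at PBE0-D3(BJ)/def2-TZVP, 25.0 kcal/mol at ωB97X-D/6-311+G(d,p), 23.2 kcal/mol at ωB97X-D/def2-SVP and 22.9 kcal/mol at ωB97M-V/def2-TZVP. The blind forecast of 19.0 kcal/mol for the barrier in electronic energy above the complex of the two partners at ωB97M-V/def2-TZVP//B3LYP-D3(BJ)/def2-SVP in the gas phase was 3.9 kcal/mol too low.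

What separates the two ends of the path? Between them the calculation places a -40.2 kcal/mol reaction energy at ωB97M-V/def2-TZVP//B3LYP-D3(BJ)/def2-SVP in the gas phase, in electronic energy, between the minima at the two ends of the path.

What does reaching the saddle point ask of each partner? The electronic distortion energy of partner A at B3LYP-D3(BJ)/def2-SVP in the gas phase, 16.3 kcal/mol, is larger than that of partner B, 13.8 kcal/mol. Set against these costs stands an electronic interaction energy of -22.4 kcal/mol between the two distorted partners at the transition state at B3LYP-D3(BJ)/def2-SVP in the gas phase. Which pair of frontier orbitals lies closer in energy? The gap from the HOMO of partner B to the LUMO of partner A at B3LYP-D3(BJ)/def2-SVP, 6.7 eV, is larger than the gap from the HOMO of partner A to the LUMO of partner B at B3LYP-D3(BJ)/def2-SVP, 6.2 eV.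

A sceptic would next ask whether the structure in question is a saddle point at all. The optimised geometry has a single imaginary frequency of 408i cm-1. So the geometry can be trusted as the top of this path, and its contacts can be examined. How long is the contact between the two carbons? The calculation has a C5-C8 distance of 1.52 Å at the product end of the path and a C5-C8 distance of 2.19 Å at the transition state. The forecast of 2.20 Å for C5-C8 was 0.01 Å too long, which counts as a hit. And the contact between oxygen and carbon? The optimised structures hold an O9-C4 distance of 1.36 Å at the product end of the path and an O9-C4 distance of 2.08 Å at the transition state. The forecast of 2.28 Å for O9-C4 was 0.20 Å too long.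

Lengths alone do not say how much bonding is there, and a second measure has to be defined before it is used. Charges are IAO charges and bond orders are Wiberg bond orders in the IAO basis, at B3LYP-D3(BJ)/def2-SVP. For the two new bonds, the bond order of C5-C8 at the transition state, 0.34, and that of O9-C4, 0.33, are about the same. Within the two partners one finds C5-N6 with a bond order of 1.32 at the transition state, C8-C4 with a bond order of 2.38 and N6-O9 with a bond order of 1.22.

Has charge passed between the partners by this point? Partner A has given up 0.05 e of charge at the transition state, and partner B has taken up 0.05 e of charge at the transition state.

The last thing to be known is where on the path this structure stands. How far have the forming bonds come? C5-C8 has made 34% of its change in bond order at the transition state, and O9-C4 has made 30% of its change in bond order. On average the two forming bonds stand at 32% of their change in bond order, with a synchronicity of 0.94 at the transition state. Along the path the bonds change in one stage. The blind forecast that the transition state would be central does not hold: this is an early transition state.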